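Notes to self on a pair of hydrogen shifts. Start from the drawings. The hydrogen member is `O=[C:4]1[CH2:5][CH:7]=[CH:6][NH:9]1`, the methyl member is `C[C:7]1=[CH:6][NH:9][C:4](=O)[CH2:5]1`. Both are five-membered rings holding a carbonyl carbon C4, the nitrogen N9, and the ring carbons C5, C6 and C7. C5 sits between C4 and C7 and carries H5. C7 is joined to C6 by a double bond, and C6 is bonded to N9. In the step, written with labels as `O=[C:4]1[NH:9][CH:6]=[CH:7][CH2:5]1>>[O-][C:4]1=[CH:5][CH2:7][CH:6]=[NH+:9]1`, C5-H5 breaks and C7-H5 forms. C5, C7 and H5 make up the three-membered ring of reacting atoms. The product as drawn has a positive formal charge on N9 and a negative one on the oxygen attached to C4.

The one change is the group on C7, hydrogen or methyl. That puts it directly on the atom that receives H5.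

What would one expect from the structures alone? The forecaster reasoned that a methyl group on C7 might make that carbon somewhat readier to take up H5. The forecaster judged that the methyl group should also stabilise the reactant double bond, and that this help would be lost as C7 becomes saturated. It thought that the charged atoms of the product would get nothing from the methyl group. The forecaster concluded that the loss should outweigh the help, so it expected a small effect.

Conventions for the energies: barriers are counted from the minimum at the reactant end of the path; unless something else is named they are given in electronic energy, in the gas phase, at ωB97M-V/def2-TZVP//B3LYP-D3(BJ)/def2-SVP. For the pair, the calculation gives that the barrier in electronic energy above the minimum at the reactant end of the path at ωB97M-V/def2-TZVP//B3LYP-D3(BJ)/def2-SVP in the gas phase of the methyl member and that of the hydrogen member lie 0.6 kcal/mol apart, which counts as about the same. On the forecast: the blind forecast that the hydrogen member would have the lower barrier does not hold: the barrier in electronic energy above the minimum at the reactant end of the path at ωB97M-V/def2-TZVP//B3LYP-D3(BJ)/def2-SVP in the gas phase for the hydrogen member, 54.0 kcal/mol, and that for the methyl member, 54.6 kcal/mol, are about the same.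

Next, the two transition states. Conventions again: bond orders are Wiberg bond orders in the IAO basis and charges are IAO charges, at B3LYP-D3(BJ)/def2-SVP. On position along the path, the calculation finds that the transition state is late in both members. For the two bonds to H5, C5-H5 and C7-H5 are about equally far along at the transition state of the hydrogen member. Setting the members side by side, the two members are about the same in the share of its change in bond order that C7-H5 has made, the share of its change in bond order that C5-H5 has made, the charge on H5 and the charge on C5, all at the transition state. C7 is the atom that bears the varied group, and there the charge on C7 at the transition state of the hydrogen member, -0.26 e, is more negative than that at the transition state of the methyl member, -0.10 e. As for where the step ends, the calculation gives that the reaction energy in electronic energy between the minima at the two ends of the path at ωB97M-V/def2-TZVP//B3LYP-D3(BJ)/def2-SVP in the gas phase for the methyl member, 37.7 kcal/mol, is higher than that for the hydrogen member, 35.4 kcal/mol.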